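Which groups sit on the reacting atoms? The drawing `CS(=O)(=O)[N:9]=[N+:2]=[N-:1].C[C:6]([N+](=O)[O-])=[CH2:3]>>CS(=O)(=O)[N:9]1[N:2]=[N:1][C@:6](C)([N+](=O)[O-])[CH2:3]1` puts the sulfonyl group on N9, while N1 ends the azide chain with N2 between it and N9. On the other side, C6 carries a methyl group and a nitro group, and C3 is a bare methylene end.

The step drawn here, read from left to right, is a 1,3-dipolar cycloaddition of an azide to an alkene.

Partner A is `CS(=O)(=O)[N:9]=[N+:2]=[N-:1]`, which bears N1, N2 and N9, and partner B is `[CH2:3]=[C:6](C)[N+](=O)[O-]`, which bears C3 and C6. Two bonds form: N9-C3 and N1-C6. C3-C6 drops to a single bond, and N9-N2 drops to a single bond. The drawn product holds a five-membered ring.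

What would one expect from these groups? The forecaster reasoned that the sulfonyl group would drain the azide and that the nitro group would drain the alkene. It judged that pairing a poor match. It expected the small frontier gap of a sulfonyl azide to carry the addition, and it expected a barrier somewhat above that of a well-matched pair. It thought the activated azide should keep that barrier from being high.

And the two new bonds? The forecaster judged the open methylene carbon C3 the natural point of first contact. It expected C6 to be harder to reach with its methyl and nitro groups. It reasoned that bonding at C6 would push the nitro group out of conjugation. The forecaster concluded that N9-C3 would be shorter and further along than N1-C6 at the transition state.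

How far apart are the reacting atoms at the saddle point? The optimised structure has lengths of 2.04 Å for N9-C3 and 2.25 Å for N1-C6 at the transition state. The forecast of 2.10 Å for N9-C3 came out 0.06 Å too long, which counts as a hit. The forecast of 2.35 Å for N1-C6 came out 0.10 Å too long, which counts as a hit.

How far have the bonds come there? By bond order is meant the Wiberg bond order in the IAO basis, by charge the IAO charge, at B3LYP-D3(BJ)/def2-SVP. N9-C3 stands at 41% of its change in bond order at the transition state, and N1-C6 stands at 30% of its change in bond order. The two bonds drawn double in the reactants show an N9-N2 bond order of 1.38 and a C3-C6 bond order of 1.47. The blind forecast that N9-C3 would be further along than N1-C6 at the transition state has the numbers leaning in its favour: they put N9-C3 ahead, though not by enough on every measure for a firm call.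

Where does this point lie on the path? The two forming bonds have made 36% of their change in bond order on average at the transition state, and the transition state is early. As for the course of the path, along the path the bonds change in one stage.

How high is the barrier? The setting, unless another is named: electronic energy, ωB97M-V/def2-TZVP//B3LYP-D3(BJ)/def2-SVP, the gas phase, with a barrier measured from the separated molecules. For this step the calculation arrives at an 18.0 kcal/mol barrier at ωB97M-V/def2-TZVP//B3LYP-D3(BJ)/def2-SVP in the gas phase, in electronic energy, above the separated molecules. The blind forecast of 22.0 kcal/mol for the barrier in electronic energy above the separated molecules at ωB97M-V/def2-TZVP//B3LYP-D3(BJ)/def2-SVP in the gas phase came out 4.0 kcal/mol too high.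

What does it cost to bend each partner into shape? The electronic distortion energy of partner A at B3LYP-D3(BJ)/def2-SVP in the gas phase, 25.0 kcal/mol, is larger than that of partner B, 8.4 kcal/mol. The 25.0 kcal/mol of electronic energy to distort partner A, the 8.4 kcal/mol of electronic energy to distort partner B and the electronic interaction energy of -22.7 kcal/mol between them add up to the barrier of 10.7 kcal/mol in electronic energy above the separated molecules at B3LYP-D3(BJ)/def2-SVP in the gas phase.

Where does the step end? The closed ring comes with a reaction energy of -27.5 kcal/mol at ωB97M-V/def2-TZVP//B3LYP-D3(BJ)/def2-SVP in the gas phase, in electronic energy, between the separate, relaxed molecules of the two sides.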